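`C/[CH:8]=[CH:3]/[CH:4]=[CH2:5].N#C/[CH:6]=[CH:9]/C#N`

Both reactions start from a chain of four carbons, C8, C3, C4 and C5, with double bonds at C3-C8 and C5-C4. The partner is `N#C/[CH:6]=[CH:9]/C#N`, whose double bond C6-C9 has a cyano group on each of its two carbons. In the methyl member the chain is `[CH2:5]=[CH:4]/[CH:3]=[CH:8]/C`; in the bromo member it is `[CH2:5]=[CH:4]/[CH:3]=[CH:8]/Br`. Nothing else differs. The group that varies stands on C8, an end of the chain, and C8 is itself an atom that gains a bond. C8-C9 forms there, C5-C6 forms at the other end of the chain in the same step, and the reacting atoms make a ring of six atoms at the transition state. C6-C9 drops to a single bond, C3-C8 drops to a single bond, C5-C4 drops to a single bond and C4-C3 rises to a double bond.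

From these structures the forecaster reasoned that the barrier would depend chiefly on how electron-rich the chain is at its ends. It reasoned that the two cyano groups would make the alkene strongly electron-poor. The forecaster pictured the methyl group as a donor that should strengthen the interaction with the empty orbital of the alkene. It expected bromine to be a net withdrawing group that would widen the frontier-orbital gap. The forecaster thought that the cyano group on C9 would have to pass the larger bromine at the forming C8-C9 bond. Both effects should point the same way, with the methyl member expected to have the lower barrier. The forecaster also expected a definite gap between the two barriers, of a size it named in advance.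

What follows is electronic energy at ωB97M-V/def2-TZVP on geometries from B3LYP-D3(BJ)/def2-SVP in the gas phase wherever nothing else is named, with each barrier counted from the separated molecules. Concerning the two members' barriers, the blind forecast that the methyl member would have the lower barrier holds: the barrier in electronic energy above the separated molecules at ωB97M-V/def2-TZVP//B3LYP-D3(BJ)/def2-SVP in the gas phase for the methyl member, 14.6 kcal/mol, is lower than that for the bromo member, 16.9 kcal/mol. The blind forecast of 2.5 kcal/mol for the gap by which the methyl member would lie below the other, both barriers taken in electronic energy above the separated molecules at ωB97M-V/def2-TZVP//B3LYP-D3(BJ)/def2-SVP in the gas phase, came out 0.2 kcal/mol too large, which counts as a hit. In the calculation, the barrier in electronic energy above the separated molecules at ωB97M-V/def2-TZVP//B3LYP-D3(BJ)/def2-SVP in the gas phase of the bromo member lies 2.3 kcal/mol above that of the methyl member.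

What do the two transition states look like? For their description, bond orders are Wiberg bond orders in the IAO basis and charges are IAO charges, at B3LYP-D3(BJ)/def2-SVP. The atom to ask about next is C8, the bearer of the changed group. The charge on C8 at the transition state of the bromo member, -0.17 e, is more negative than that at the transition state of the methyl member, -0.06 e. For the position on the path, the transition state is early in both members. Turning to the forming bonds and the other reacting atoms, the two members are about the same in the mean share of their change in bond order that the two forming bonds have made, the charge on C5, the charge on C6, the charge on C9 and the synchronicity, all at the transition state.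

The products are `C[C@H]1C=CC[C@@H](C#N)[C@@H]1C#N` and `N#C[C@H]1[C@H](Br)C=CC[C@@H]1C#N`, each with a ring of six atoms. Where the step ends, the reaction energy in electronic energy between the separate, relaxed molecules of the two sides at ωB97M-V/def2-TZVP//B3LYP-D3(BJ)/def2-SVP in the gas phase for the methyl member, -47.2 kcal/mol, and that for the bromo member, -46.3 kcal/mol, are about the same. Beside these stands a second pair of barriers: the barrier in electronic energy above the separated molecules at B3LYP-D3(BJ)/def2-SVP in the gas phase for the bromo member, 11.1 kcal/mol, is higher than that for the methyl member, 9.2 kcal/mol.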